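Start with the drawing. The reactant is `CCOC(=O)C[CH2:7][N+:2]#[C-:5]`: an ethyl ester at one end of a short chain, an isocyano group at the other. C7 is the methylene carbon at the nitrogen end of that chain. It carries N2, which has a formal positive charge, and N2 is triple-bonded to C5, the terminal carbon with a formal negative charge. C5 has no other neighbour. On the other side of C7 stands one more methylene, and then comes the carbonyl carbon of the ester group.

The product is `CCOC(=O)C[CH2:7][C:5]#[N:2]`. The chain and the ester group are drawn unchanged, and the chain now ends in a cyano group: C7 carries C5, C5 is triple-bonded to N2, and no formal charges are drawn. N2 is now the terminal atom. That makes two bond changes and only two: C7-C5 forms and C7-N2 breaks. N2 and C5 stay joined by a triple bond on both sides of the arrow.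

As drawn, from left to right, this step is a rearrangement of an isocyanide to a nitrile.

Open questions for later. How high is the barrier for this step? Does the path pass through an intermediate or go in a single stage? Where along the path does the transition state lie? And do the two bonds change together or one after the other?

Some bookkeeping before any numbers. For this step, energies are given in electronic energy at B3LYP-D3(BJ)/def2-SVP in the gas phase, unless something else is named, and a barrier is counted from the minimum at the reactant end of the path. Also, bond orders are Wiberg bond orders in the IAO basis.

Now walk the path. The thing to watch throughout is C7 and its distances to its two partners, C5 and N2. In the calculation, at 4% of the stretch of the path in which the bonds change the electronic energy at B3LYP-D3(BJ)/def2-SVP in the gas phase is 20.3 kcal/mol above the minimum at the reactant end of the path, with C7-C5 at 2.27 Å (bond order 0.07), C7-N2 at 1.49 Å (0.92).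

Next stop is the top of the climb, the place to check the same two distances again. The transition state lies at 57% of the stretch of the path in which the bonds change. There, at 57% of the stretch of the path in which the bonds change the electronic energy at B3LYP-D3(BJ)/def2-SVP in the gas phase is 43.7 kcal/mol above the minimum at the reactant end of the path, with C7-C5 at 1.79 Å (bond order 0.55), C7-N2 at 1.85 Å (0.45). Judged by how far the bond changes have come, the transition state is central. The calculation puts the climb at a 43.7 kcal/mol barrier in electronic energy above the minimum at the reactant end of the path at B3LYP-D3(BJ)/def2-SVP in the gas phase, with a 38.0 kcal/mol barrier in electronic energy above the minimum at the reactant end of the path at ωB97M-V/def2-TZVP//B3LYP-D3(BJ)/def2-SVP in the gas phase beside it.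

Now the shape of the whole path. As for stages, the path has a single stage.

The remaining question is how the two bonds share the change. C7-N2 is half changed at 52% of the stretch of the path in which the bonds change, and C7-C5 is half changed at 57% of that stretch.

Then the same pair of distances from C7 once more, on the product side of the transition state. On the computed path, at 98% of the stretch of the path in which the bonds change the electronic energy at B3LYP-D3(BJ)/def2-SVP in the gas phase is 18.9 kcal/mol above the minimum at the reactant end of the path, with C7-C5 at 1.54 Å (bond order 0.97), C7-N2 at 2.24 Å (0.06). The point at 98% of that stretch is not the path's end: its energy stands 39.3 kcal/mol above the minimum at the product end of the path. The step has a reaction energy in electronic energy between the minima at the two ends of the path at B3LYP-D3(BJ)/def2-SVP in the gas phase that comes to -20.4 kcal/mol.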